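`CC(C)(C)[CH:4]=[N+:8]=[N-:2].C[C:3]#[CH:9]`

The bonds to make are C4-C9 and N2-C3, in this reaction: `CC(C)(C)[CH:4]=[N+:8]=[N-:2].C[C:3]#[CH:9]>>CC(C)(C)[C@@H:4]1[N:8]=[N:2][C:3](C)=[CH:9]1`. As drawn, from left to right, this step is a 1,3-dipolar cycloaddition of a diazo compound to an alkyne.

Look at the drawing. On the left, C4 carries the tert-butyl group and one hydrogen and is joined to N8, which carries N2 at the end of the chain. In the alkyne, C3 carries the methyl group and C9 is the end carbon with its hydrogen. Joining C4 to C9 and N2 to C3 closes a five-membered ring in the product, made of C4, N8, N2, C3 and C9. C4-N8 drops to a single bond, and C9-C3 is drawn triple on the left and double on the right.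

At the saddle point between these two sides, the reacting atoms form a ring of five atoms. That saddle point and the minima on both sides were optimised at B3LYP-D3(BJ)/def2-SVP in the gas phase; every other level here is a single point on those geometries. For someone planning this reaction, the questions are plain. How high is the barrier at the level of the geometry? What does each other level give on the same geometries? And what reaction energy goes with each level?

Energies are given in electronic energy at B3LYP-D3(BJ)/def2-SVP in the gas phase and a barrier is counted from the separated molecules, unless something else is named. On that footing the calculation finds a barrier of 11.4 kcal/mol at B3LYP-D3(BJ)/def2-SVP in the gas phase, in electronic energy, above the separated molecules. Leave the dispersion term off and these geometries carry a barrier of 17.9 kcal/mol at B3LYP/def2-SVP//B3LYP-D3(BJ)/def2-SVP in the gas phase, in electronic energy, above the separated molecules. Keep the term and take a different basis set, and the same geometries carry a barrier of 13.8 kcal/mol at B3LYP-D3(BJ)/def2-TZVP//B3LYP-D3(BJ)/def2-SVP in the gas phase, in electronic energy, above the separated molecules. Another functional on that basis set brings a barrier of 12.7 kcal/mol at PBE0-D3(BJ)/def2-TZVP//B3LYP-D3(BJ)/def2-SVP in the gas phase, in electronic energy, above the separated molecules. A further level on that basis set returns a barrier of 16.5 kcal/mol at M06-2X/def2-TZVP//B3LYP-D3(BJ)/def2-SVP in the gas phase, in electronic energy, above the separated molecules. The last level has its own basis set and shows a barrier of 15.2 kcal/mol at ωB97X-D/6-311+G(d,p)//B3LYP-D3(BJ)/def2-SVP in the gas phase, in electronic energy, above the separated molecules.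

Now the whole step, from the two starting molecules to the ring `CC1=C[C@H](C(C)(C)C)N=N1`. The level of the geometry has a reaction energy of -56.8 kcal/mol at B3LYP-D3(BJ)/def2-SVP in the gas phase, in electronic energy, between the separate, relaxed molecules of the two sides. With the dispersion term left off, there stands a reaction energy of -50.2 kcal/mol at B3LYP/def2-SVP//B3LYP-D3(BJ)/def2-SVP in the gas phase, in electronic energy, between the separate, relaxed molecules of the two sides. The different basis set, with the term back in place, has a reaction energy of -51.4 kcal/mol at B3LYP-D3(BJ)/def2-TZVP//B3LYP-D3(BJ)/def2-SVP in the gas phase, in electronic energy, between the separate, relaxed molecules of the two sides. The next functional brings a reaction energy of -61.8 kcal/mol at PBE0-D3(BJ)/def2-TZVP//B3LYP-D3(BJ)/def2-SVP in the gas phase, in electronic energy, between the separate, relaxed molecules of the two sides. After it comes a reaction energy of -54.2 kcal/mol at M06-2X/def2-TZVP//B3LYP-D3(BJ)/def2-SVP in the gas phase, in electronic energy, between the separate, relaxed molecules of the two sides. The last level closes the list with a reaction energy of -59.6 kcal/mol at ωB97X-D/6-311+G(d,p)//B3LYP-D3(BJ)/def2-SVP in the gas phase, in electronic energy, between the separate, relaxed molecules of the two sides.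

A chemist reading a paper wants the gaps spelled out, so back to the barrier, in the same order. Start with the dispersion term: at B3LYP-D3(BJ)/def2-SVP, in electronic energy, the D3(BJ) dispersion term lowers the barrier, counted from the separated molecules, by 6.5 kcal/mol. Then the different basis set: set against B3LYP-D3(BJ)/def2-SVP, B3LYP-D3(BJ)/def2-TZVP//B3LYP-D3(BJ)/def2-SVP raises the barrier, counted from the separated molecules, by 2.4 kcal/mol; both barriers are in electronic energy in the gas phase. Next, the second functional: set against B3LYP-D3(BJ)/def2-SVP, PBE0-D3(BJ)/def2-TZVP//B3LYP-D3(BJ)/def2-SVP raises the barrier, counted from the separated molecules, by 1.3 kcal/mol; both barriers are in electronic energy in the gas phase. The third functional comes after that: set against B3LYP-D3(BJ)/def2-SVP, M06-2X/def2-TZVP//B3LYP-D3(BJ)/def2-SVP raises the barrier, counted from the separated molecules, by 5.1 kcal/mol; both barriers are in electronic energy in the gas phase. And for the last level, set against B3LYP-D3(BJ)/def2-SVP, ωB97X-D/6-311+G(d,p)//B3LYP-D3(BJ)/def2-SVP raises the barrier, counted from the separated molecules, by 3.8 kcal/mol; both barriers are in electronic energy in the gas phase.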